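In `C[C:7]#[N+:8][O-:1].C[C:3](C)=[N:6]CC#N>>C[C:7]1=[N:8][O:1][C:3](C)(C)[N:6]1CC#N`, a methyl group sits on C7 of the nitrile oxide, two methyl groups sit on C3 of the imine, and N6 of the imine carries a methylene group that ends in a cyano group. As drawn, from left to right, this step is a 1,3-dipolar cycloaddition of a nitrile oxide to an imine. The nitrile oxide `C[C:7]#[N+:8][O-:1]` has C7 triple-bonded to N8, which holds a formal positive charge, and N8 joined to O1, which holds a formal negative charge. The imine `C[C:3](C)=[N:6]CC#N` has a double bond between C3 and N6, and C3 bears no hydrogen. Two bonds form: C7-N6 joins the carbon of the nitrile oxide to the imine nitrogen, and O1-C3 joins its oxygen to the imine carbon. C7-N8 drops to a double bond, and N6-C3 drops to a single bond. The product `C[C:7]1=[N:8][O:1][C:3](C)(C)[N:6]1CC#N` carries no formal charges and holds a new five-membered ring of C7, N8, O1, C3 and N6, in which C3 now bears O1, N6 and its two methyl groups, and N6 bears C7, C3 and the methylene group. Counted from the separated molecules: electronic energies, gas phase, geometries from B3LYP-D3(BJ)/def2-SVP throughout. From B3LYP/def2-SVP to B3LYP-D3(BJ)/def2-SVP this step's barrier goes from 15.3 kcal/mol to 7.1 kcal/mol: by -8.2 kcal/mol. Its class, 72 steps computed alike, has a median of -7.6 kcal/mol for that change, with eight of ten from -8.8 kcal/mol to -5.9 kcal/mol: this step lies inside that span. Take the barrier at B3LYP/def2-SVP of a next step computed alike and add the median of its class; the barrier at B3LYP-D3(BJ)/def2-SVP should lie within 1.7 kcal/mol of that: in the class itself that held for eight of ten or more of the steps. This step's own barriers, 15.3 kcal/mol at B3LYP/def2-SVP and 7.1 kcal/mol at B3LYP-D3(BJ)/def2-SVP, differ by 8.2 kcal/mol; the sum with the median, 7.7 kcal/mol, is 0.6 kcal/mol off, within the allowance. The 72 steps counted include this step.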